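The bonds to make in `CS(=O)(=O)[N:4]=[N+:7]=[N-:6].CC[C:2]#[C:8]C>>CC[c:2]1[n:4](S(C)(=O)=O)[n:7][n:6][c:8]1C` are N4-C2 and N6-C8, and no bond has to break. I read the atoms one by one. N4 carries the methylsulfonyl group and is joined to N7, and N7 is joined to N6. C2 carries the ethyl group. C8 carries the methyl group. So the nitrogen with the sulfonyl group goes to the carbon with the ethyl group, and the end nitrogen N6 goes to the carbon with the methyl group. The product has a five-membered ring: N4, N7, N6, C8, C2. The step drawn here, read from left to right, is a 1,3-dipolar cycloaddition of an azide to an alkyne.

Between these two sides lies a saddle point. I take it, and the minima on both sides, as optimised at B3LYP-D3(BJ)/def2-SVP. Those structures stay fixed from here on. Every other level I name is a single point on them. Unless something else is named, an energy here is an electronic energy at B3LYP-D3(BJ)/def2-SVP in the gas phase and a barrier is counted from the separated molecules. Now my questions. How high is the barrier at the level of the geometry? What does each other level do to it? Which way does each shift go, and by how much? And what is the reaction energy at each level?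

I take the shifts before the barriers. I start with a change of basis set alone. Going from B3LYP-D3(BJ)/def2-SVP to B3LYP-D3(BJ)/def2-TZVP//B3LYP-D3(BJ)/def2-SVP, in electronic energy in the gas phase, raises the barrier, counted from the separated molecules, by 3.6 kcal/mol. Next I take away the dispersion term. At B3LYP-D3(BJ)/def2-SVP, in electronic energy, the D3(BJ) dispersion term lowers the barrier, counted from the separated molecules, by 6.9 kcal/mol. Then I change the basis set as well and write down the step to B3LYP/6-31G(d). Going from B3LYP-D3(BJ)/def2-SVP to B3LYP/6-31G(d)//B3LYP-D3(BJ)/def2-SVP, in electronic energy in the gas phase, raises the barrier, counted from the separated molecules, by 5.5 kcal/mol. Two other names remain on my list, M06-2X/6-31G(d) and ωB97X-D/def2-SVP. Going from B3LYP-D3(BJ)/def2-SVP to M06-2X/6-31G(d)//B3LYP-D3(BJ)/def2-SVP, in electronic energy in the gas phase, raises the barrier, counted from the separated molecules, by 4.4 kcal/mol. Going from B3LYP-D3(BJ)/def2-SVP to ωB97X-D/def2-SVP//B3LYP-D3(BJ)/def2-SVP, in electronic energy in the gas phase, raises the barrier, counted from the separated molecules, by 4.7 kcal/mol.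

Now the barriers themselves, in the same order. I begin with a 13.1 kcal/mol barrier at B3LYP-D3(BJ)/def2-SVP in the gas phase, in electronic energy, above the separated molecules. Beside it I write a 16.7 kcal/mol barrier at B3LYP-D3(BJ)/def2-TZVP//B3LYP-D3(BJ)/def2-SVP in the gas phase, in electronic energy, above the separated molecules. The next line of my notes holds a 20.0 kcal/mol barrier at B3LYP/def2-SVP//B3LYP-D3(BJ)/def2-SVP in the gas phase, in electronic energy, above the separated molecules. Under that comes an 18.6 kcal/mol barrier at B3LYP/6-31G(d)//B3LYP-D3(BJ)/def2-SVP in the gas phase, in electronic energy, above the separated molecules. I move on to a 17.5 kcal/mol barrier at M06-2X/6-31G(d)//B3LYP-D3(BJ)/def2-SVP in the gas phase, in electronic energy, above the separated molecules. The list closes with a 17.8 kcal/mol barrier at ωB97X-D/def2-SVP//B3LYP-D3(BJ)/def2-SVP in the gas phase, in electronic energy, above the separated molecules.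

That leaves the two ends of the step, the separate molecules on the left and the ring on the right. I keep the same order. I begin with a -68.3 kcal/mol reaction energy at B3LYP-D3(BJ)/def2-SVP in the gas phase, in electronic energy, between the separate, relaxed molecules of the two sides. Beside it I write a -58.2 kcal/mol reaction energy at B3LYP-D3(BJ)/def2-TZVP//B3LYP-D3(BJ)/def2-SVP in the gas phase, in electronic energy, between the separate, relaxed molecules of the two sides. The next line holds a -59.2 kcal/mol reaction energy at B3LYP/def2-SVP//B3LYP-D3(BJ)/def2-SVP in the gas phase, in electronic energy, between the separate, relaxed molecules of the two sides. Under that comes a -59.1 kcal/mol reaction energy at B3LYP/6-31G(d)//B3LYP-D3(BJ)/def2-SVP in the gas phase, in electronic energy, between the separate, relaxed molecules of the two sides. I move on to a -70.9 kcal/mol reaction energy at M06-2X/6-31G(d)//B3LYP-D3(BJ)/def2-SVP in the gas phase, in electronic energy, between the separate, relaxed molecules of the two sides. The list closes with a -74.1 kcal/mol reaction energy at ωB97X-D/def2-SVP//B3LYP-D3(BJ)/def2-SVP in the gas phase, in electronic energy, between the separate, relaxed molecules of the two sides.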